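Study notes, groups on the reacting atoms in `CC(=O)[N:3]=[S@@:5](c1c(F)c(F)c(F)c(F)c1F)[CH2:9][C:8](C)=[CH2:4]>>CC(=O)[N:3]([CH2:4][C:8](C)=[CH2:9])[S:5]c1c(F)c(F)c(F)c(F)c1F`: S5 carries a pentafluorophenyl ring and is bonded to N3, N3 carries an acetyl group, and C9 is a methylene carbon bonded to S5 on one side and C8 on the other.

As drawn, from left to right, this step is a [2,3] rearrangement of an allyl sulfilimine to an N-allyl sulfenamide.

On the left, S5 has three neighbours: N3 through a drawn double bond, then C9 and one ring carbon through single bonds. The drawing marks S5 as a stereocentre. The ring has five fluorines, one on every ring carbon apart from the one bonded to S5. C8, the middle carbon of the three-carbon unit, carries a methyl group and is double-bonded to C4, a terminal methylene carbon.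

On the right, N3 has three neighbours: the acetyl carbonyl carbon, S5 and C4. S5 has two neighbours, N3 and the ring carbon, and it has no stereo mark. The sulfur-nitrogen link is drawn single on this side.

Now the bond changes. C9-S5 breaks, which takes the three-carbon unit off sulfur at C9. A new bond C4-N3 forms at the other end of that unit. C8-C9 rises to a double bond, leaving C9 as the terminal methylene carbon in the product. C4-C8 drops to a single bond.

Nothing was optimised in a solvent model: the gas-phase geometries are kept, and the energy in such a model is computed on them as they are; every barrier here is an electronic energy at B3LYP-D3(BJ)/def2-SVP; each barrier stands above the reactant at its lowest located minimum.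

From a conductor-like polarizable continuum model of acetonitrile to the SMD (solvation model based on density) continuum model of acetonitrile this step's barrier goes from 14.4 kcal/mol to 13.8 kcal/mol, a shift of -0.6 kcal/mol with the change of model.

Taking the 43 counted steps of the class together, eight of ten shifts lie from -0.8 kcal/mol to -0.4 kcal/mol, around a median of -0.7 kcal/mol; this step, itself counted, lies within that span.

If a further step of this class is in question, the estimate of the barrier in the SMD model of acetonitrile is the value in the conductor-like model of acetonitrile less 0.7 kcal/mol; the margin that goes with the estimate is 0.3 kcal/mol (so far does the span reach from its median); no error of a continuum model is in that margin, only the spread of the shift.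

On the present step 14.4 kcal/mol less 0.7 kcal/mol comes out at 13.7 kcal/mol, beside 13.8 kcal/mol computed in the SMD model of acetonitrile, a distance of 0.1 kcal/mol, inside the margin; had nothing been taken off, 0.6 kcal/mol would lie between the two. On the same geometries the more reliable ωB97M-V/def2-TZVP puts this step's gas-phase barrier 11.3 kcal/mol higher than B3LYP-D3(BJ)/def2-SVP does.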